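I start with what the forecaster could see. It had the two structures, the list of bonds that change, the level and the medium. It had no number from the calculation.

The structures first. Partner A is `[H]/[C-:6]=[N+:2](\C)C=O`, which bears N2 and C6, and partner B is `C[CH3:1]`, which bears C1 and H1. In partner A, C6 carries a formal negative charge and one hydrogen. N2 next to it carries the formal positive charge, a methyl group and a formyl group. Partner B offers only its carbon-hydrogen bonds. The product is `C[CH2:1][CH2:6][N:2](C)C=O`. To get there, C6-H1 forms, C6-C1 forms and C1-H1 breaks. The three reacting atoms make a ring of three at the transition state.

Now the forecast. The forecaster pictured C6 as a carbene centre that inserts into the carbon-hydrogen bond of the other molecule. It reasoned that the lone pair on nitrogen would feed the empty orbital on C6, and that the formyl group would pull part of this donation back. The forecaster argued that such a stabilised carbene should be a weaker electrophile, and that its barrier should grow with the stabilisation. It expected this case to lie between an unsubstituted carbene and a doubly stabilised one. For the geometry, the forecaster expected C1-H1 to be stretched at the transition state. It reasoned that C6-C1 would still be long there, because the carbon-carbon bond should close only once the hydrogen is moving. The forecaster judged that advanced bond breaking would be set against weak carbon-carbon bonding and a strong release of energy, so that the transition state should be central.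

Now the calculation. I take the geometry before any energy. The saddle point shows 1.22 Å for C6-H1 and 2.29 Å for C6-C1 and 1.38 Å for C1-H1 at the transition state. For reference, the path has C1-H1 measuring 1.10 Å at the reactant end of the path. At its other end the path has C6-C1 measuring 1.53 Å at the product end of the path.

How far have the bonds changed? One convention is needed here: by bond order is meant the Wiberg bond order in the IAO basis, by charge the IAO charge, at B3LYP-D3(BJ)/def2-SVP. With that in place, on average the three forming and breaking bonds stand at 59% of their change in bond order at the transition state. As for the course of the path, the path has a single stage.

Next the energy. The convention: what follows is electronic energy at ωB97M-V/def2-TZVP on geometries from B3LYP-D3(BJ)/def2-SVP in the gas phase wherever nothing else is named, with each barrier counted from the separated molecules. The calculation gives a barrier of 20.0 kcal/mol in electronic energy above the separated molecules at ωB97M-V/def2-TZVP//B3LYP-D3(BJ)/def2-SVP in the gas phase.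

What does each molecule pay on the way up? On the split of the climb, the 5.1 kcal/mol of electronic energy to distort partner A, the 21.6 kcal/mol of electronic energy to distort partner B and the electronic interaction energy of -14.9 kcal/mol between them add up to the barrier of 11.8 kcal/mol in electronic energy above the separated molecules at B3LYP-D3(BJ)/def2-SVP in the gas phase.

I go through the verdicts one by one. On the barrier: the blind forecast of 30.0 kcal/mol for the barrier in electronic energy above the separated molecules at ωB97M-V/def2-TZVP//B3LYP-D3(BJ)/def2-SVP in the gas phase came out 10.0 kcal/mol too high. On the breaking bond: the blind forecast of 1.38 Å for C1-H1 at the transition state came out exactly right, which counts as a hit. On the carbon-carbon distance: the forecast of 2.35 Å for C6-C1 came out 0.06 Å too long, which counts as a hit. On the position of the transition state: the blind forecast that the transition state would be central holds: this is a central transition state.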